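Which bonds have to be made and broken in `C/[N:6]=[NH+:3]/[CH-:1]C.C[CH2:7]C>>C[NH:6][NH:3][CH:1](C)[CH:7](C)C`, what sits at the reacting atoms, and what does the calculation give for the barrier of this step? A carbon-carbon bond forms, a hydrogen-nitrogen bond forms, a carbon-hydrogen bond breaks and a nitrogen-nitrogen double bond becomes a single bond: this step and the other members of its class, steps that start from two molecules, taken from a public data set and computed anew, share this pattern of bonds. The class takes in which changing bonds share an atom and leaves out all else in a structure; in size the members go up to 9 non-hydrogen atoms.

C1-C7 and N6-H7 have to be made, and C7-H7 has to be broken. The charged molecule `C[CH-:1]/[NH+:3]=[N:6]/C` is an open chain of five non-hydrogen atoms. C1 bears the negative formal charge, a hydrogen and a methyl group. N3, its neighbour, bears the positive formal charge and a hydrogen. N6, joined to N3 by the double bond, bears a methyl group and no hydrogen. The other molecule, `C[CH2:7]C`, is propane: C7 is its central carbon, with two methyl groups, H7 and a second hydrogen. N3-N6 drops to a single bond. At the saddle point C1, N3, N6, H7 and C7 form a ring of five atoms. The product `C[NH:6][NH:3][CH:1](C)[CH:7](C)C` carries no formal charge on N3 or C1. In it, N6 now bears the former H7 beside its methyl group and N3, C1 now bears C7 beside its methyl group, its hydrogen and N3, and C7 now bears C1 in the place of H7.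

Electronic energies in the gas phase, barriers from the separated molecules; both levels on geometries from B3LYP-D3(BJ)/def2-SVP. 42.1 kcal/mol at B3LYP/def2-SVP, 35.0 kcal/mol at B3LYP-D3(BJ)/def2-SVP: this step's barrier moves by -7.1 kcal/mol between the two. Its class, 44 steps computed alike, has a median of -5.6 kcal/mol for that change, with eight of ten from -6.8 kcal/mol to -4.4 kcal/mol: this step lies under the lower end of that span. An estimate for a next step of the class computed alike: its barrier at B3LYP/def2-SVP and the class's median on top, 1.2 kcal/mol either way, for the barrier at B3LYP-D3(BJ)/def2-SVP; eight of ten or more of the counted steps bear that out. Taken as it is, this step's barrier at B3LYP/def2-SVP misses the one at B3LYP-D3(BJ)/def2-SVP by 7.1 kcal/mol; with the median added the sum reads 36.5 kcal/mol and misses by 1.5 kcal/mol: outside the allowance. This step is one of the 44 steps counted.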